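`CC(C)(C)/[CH:9]=[CH:7]/[O:3][CH2:5]/[CH:6]=[CH:4]/C>>CC(C)(C)[C@@H:9]([C@@H:4](C)[CH:6]=[CH2:5])[CH:7]=[O:3]`

`C/[CH:4]=[CH:6]/[CH2:5][O:3]/[CH:7]=[CH:9]/C1CC1>>C[C@H:4]([CH:6]=[CH2:5])[C@@H:9](C1CC1)[CH:7]=[O:3]`

Taken from left to right as drawn, the one reaction is a Claisen-type [3,3]-sigmatropic rearrangement of an allyl vinyl or allyl aryl ether, sulfide or amine and so is the other.

The tert-butyl member and the cyclopropyl member share one reacting chain of atoms, and the same labels serve for both. On the left-hand side of each stands an open-chain ether. Its oxygen, O3, carries two arms. One arm is C7, joined by a double bond to C9. The other is the methylene carbon C5, joined to C6, which has a double bond to C4, and C4 bears a methyl group. On the right-hand side of each stands an open-chain aldehyde with a terminal alkene. The new carbon-carbon bond is C9-C4, and O3-C5 is gone. C7-O3 rises to a double bond, which makes C7 the aldehyde carbon. C5-C6 also rises to a double bond, which makes C5 the methylene end of the alkene. C9-C7 drops to a single bond, and so does C6-C4. C9 and C4 are stereocentres as drawn on the right-hand side.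

The one changed group is the tert-butyl group in the tert-butyl member and the cyclopropyl group in the cyclopropyl member. On both sides of each reaction it sits directly on C9, an atom whose bonds change.

What is compared throughout is the electronic reaction energy in the gas phase; structures are not part of the comparison: reactants and products are those optimised at B3LYP-D3(BJ)/def2-SVP for both levels; for both members the reaction energy is taken between the reactant and the product, each at its lowest located minimum, right-hand side less left-hand side; lower means more negative or less positive, and a lower member is named only where the two differ by more than 1.0 kcal/mol.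

For the reaction energy at B3LYP-D3(BJ)/def2-SVP the calculation returns -10.0 kcal/mol for the tert-butyl member and -13.4 kcal/mol for the cyclopropyl member; the two differ by 3.4 kcal/mol, with the cyclopropyl member the lower.

The tert-butyl member's reaction energy at ωB97M-V/def2-TZVP amounts to -12.0 kcal/mol, the cyclopropyl member's to -15.7 kcal/mol: the cyclopropyl member is lower in reaction energy by 3.7 kcal/mol.

The difference, the cyclopropyl member's reaction energy less the tert-butyl member's, is itself a reaction energy: that of a formal exchange, the cyclopropyl member's reaction run forwards and the tert-butyl member's run backwards.

Putting ωB97M-V/def2-TZVP in place of B3LYP-D3(BJ)/def2-SVP shifts the tert-butyl member's reaction energy by -2.0 kcal/mol and the cyclopropyl member's by -2.3 kcal/mol; the difference was -3.4 kcal/mol and becomes -3.7 kcal/mol: a change of 0.3 kcal/mol.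

From 1,490 reactions of this class 1,459 pairs were formed and counted: the median sizes are 1.1 kcal/mol for the shift of a reaction energy and 0.7 kcal/mol for the change of a difference; in eight pairs out of ten the change stays at 1.5 kcal/mol or less; 1,071 pairs can be ranked at B3LYP-D3(BJ)/def2-SVP, and at ωB97M-V/def2-TZVP the ranking is unchanged in 929, reversed in 1 and lost, as too close, in 141; that count includes this pair.

Looking ahead to the next pair of this class, carry the difference at B3LYP-D3(BJ)/def2-SVP over unchanged; eight times out of ten the difference at ωB97M-V/def2-TZVP lies within 1.5 kcal/mol of that; in 929 of the 1,071 ranked pairs the lower member stays the same; the 0.7 kcal/mol of a difference compares with 1.1 kcal/mol for a reaction energy on its own: larger, though not double; agreement between the two settings is counted; the accuracy of either level is a separate matter.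

Carried over unchanged, this pair's difference would be off by 0.3 kcal/mol, within the 1.5 kcal/mol allowed; and the cyclopropyl member keeps the lower reaction energy from B3LYP-D3(BJ)/def2-SVP to ωB97M-V/def2-TZVP.

How often such an estimate holds was counted on some computed cases of the class; for further cases it may hold less often.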